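`O=[N+]([O-])c1ccc(-c2cc[c:6](-[c:2]3[n:1][o:4][c:5](=O)[o:3]3)o2)cc1`

C6-N1 has to be made, and C6-C2, N1-O4 and C5-O3 have to be broken, in this step as drawn: `O=[N+]([O-])c1ccc(-c2cc[c:6](-[c:2]3[n:1][o:4][c:5](=O)[o:3]3)o2)cc1>>O=[C:5]=[O:4].O=[N+]([O-])c1ccc(-c2cc[c:6]([N:1]=[C:2]=[O:3])o2)cc1`. As drawn, from left to right, this step is a loss of carbon dioxide from a dioxazolone to an isocyanate (the Lossen type). Now check the drawing atom by atom.

The reactant holds a five-membered ring. Its members run from C2 through N1, O4, C5 and O3 back to C2. C5 carries a carbonyl oxygen outside the ring, and C2 is tied to C6. C6 belongs to the furan ring, which bears a nitrophenyl group on its other carbon next to the ring oxygen.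

On the product side, C6 carries N1, N1 is bound to C2, and C2 keeps O3. C5 leaves with O4 and its own carbonyl oxygen as carbon dioxide. So C6 has to trade C2 for N1, while N1 gives up O4. Count the oxygens as a check: O3 ends up in the isocyanate, O4 in the carbon dioxide, and the carbonyl oxygen stays on C5. In the drawing, C2-O3 rises to a double bond, and O4-C5 rises to a double bond as well.

Terms need stating. Here the level is B3LYP-D3(BJ)/def2-SVP in the gas phase, energies are told in electronic energy and a barrier is measured from the minimum at the reactant end of the path, save where something else is named. The bond orders are of Wiberg's kind, in the IAO basis and the charges are IAO charges.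

Take N1 and C6, with the three bonds due to break beside them: how far apart do the two atoms stand, and what bond order does each of the three carry? 1% of the way along the stretch of the path in which the bonds change, the electronic energy at B3LYP-D3(BJ)/def2-SVP in the gas phase lies 10.6 kcal/mol above the minimum at the reactant end of the path; C6-N1 measures 2.36 Å (bond order 0.02), C6-C2 measures 1.48 Å (1.01), N1-O4 measures 1.46 Å (0.96), C5-O3 measures 1.50 Å (0.84).

Where does the transition state lie? The transition state lies at 33% of the stretch of the path in which the bonds change. How high does it stand? The calculation gives a 39.6 kcal/mol barrier above the minimum at the reactant end of the path, in electronic energy at B3LYP-D3(BJ)/def2-SVP in the gas phase. Beside it stands a 42.9 kcal/mol barrier above the minimum at the reactant end of the path, in electronic energy at ωB97M-V/def2-TZVP//B3LYP-D3(BJ)/def2-SVP in the gas phase. Is that saddle point early or late, judged by the bonds? At the transition state the four forming and breaking bonds stand, on average, at 43% of their change in bond order; under 40% counts as early and over 60% as late, so it is central; the per cent of the stretch measures something else, the place on the way.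

N1-O4 and C5-O3 are bonds of the ring, and C6-C2 and C6-N1 meet at C6. Do the bonds change together or one after the other? Along the path C6-N1 lags behind N1-O4, and along the path C5-O3 changes before C6-C2. Along the path the bonds change in one stage. At what place do the ring bonds N1-O4 and C5-O3 reach the midpoint of their change? C5-O3 has made half of its change by 19% of the stretch of the path in which the bonds change, and N1-O4 has made half of its change by 27% of that stretch. And the two bonds at C6? C6-N1 has made half of its change by 56% of that stretch, and C6-C2 has made half of its change by 67% of that stretch.

Back to N1: what bond order is left to N1-O4, and what has C6-N1 gained? 50% of the way along the stretch of the path in which the bonds change, the electronic energy at B3LYP-D3(BJ)/def2-SVP in the gas phase lies 30.9 kcal/mol above the minimum at the reactant end of the path; C6-N1 measures 1.86 Å (bond order 0.46), C6-C2 measures 1.52 Å (0.77), N1-O4 measures 2.21 Å (0.08), C5-O3 measures 2.26 Å (0.09). At 50% of that stretch the path is not yet at its end: the energy there lies 80.2 kcal/mol above the minimum at the product end of the path. The reaction comes out with a -49.3 kcal/mol reaction energy between the minima at the two ends of the path, in electronic energy at B3LYP-D3(BJ)/def2-SVP in the gas phase.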